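`C[c:11]1[n:10][n:6][cH:1][n:2][n:5]1.COC(=O)[CH:9]=[CH2:8]>>COC(=O)[C@@H:9]1[C@:11]2(C)[N:10]=[N:6][C@@H:1]([N:2]=[N:5]2)[CH2:8]1`

`C[c:11]1[n:10][n:6][cH:1][n:2][n:5]1.C1CC1[CH:9]=[CH2:8]>>C[C@@:11]12[N:10]=[N:6][C@@H:1]([N:2]=[N:5]1)[CH2:8][C@H:9]2C1CC1`

The two reactions shown share their class: either one, taken from left to right as drawn, is a Diels-Alder reaction of an azine with an alkene or allene.

Both reactions hold the same azine on the left-hand side: a six-membered ring of four nitrogen atoms and two carbon atoms, running C11, N10, N6, C1, N2, N5, with a methyl group on C11 and a hydrogen on C1. Beside it stands an alkene with the double bond C9-C8, and C8 is a methylene end. The right-hand side of each reaction is one bicyclic molecule, in which C11 and C1 are bridged three ways: through N10 and N6, through N5 and N2, and through C9 and C8. Two bonds form, C11-C9 and C1-C8. As drawn, no connection between two atoms is gone. C9-C8 drops to a single bond, N5-N2 and N10-N6 each rise to a double bond, and C11-N5, C11-N10, N2-C1 and N6-C1 each drop to a single bond. The group that is changed stands on C9: the methoxycarbonyl member carries a methoxycarbonyl group there, joined through its carbonyl carbon, and the cyclopropyl member a cyclopropyl group, joined through a ring carbon. On the left-hand side this group sits on an alkene carbon whose bonds change. On the right-hand side it sits on that same atom, C9, now bonded to C11 and C8.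

The four numbers rest on the structures optimised at B3LYP-D3(BJ)/def2-SVP; gas phase and electronic energy are common to the four reaction energies; a difference of 1.0 kcal/mol or less is too close to call; above that, the lower reaction energy is the more negative or less positive one; right-hand side less left-hand side, taken between the separate, relaxed molecules of the two sides: that is either member's reaction energy.

At B3LYP-D3(BJ)/def2-SVP the reaction energy of the methoxycarbonyl member is -21.0 kcal/mol and that of the cyclopropyl member -22.2 kcal/mol: the cyclopropyl member is lower in reaction energy by 1.2 kcal/mol.

The methoxycarbonyl member's reaction energy at ωB97M-V/def2-TZVP amounts to -23.9 kcal/mol, the cyclopropyl member's to -25.9 kcal/mol; the two differ by 2.0 kcal/mol, with the cyclopropyl member the lower.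

The difference, the cyclopropyl member's reaction energy less the methoxycarbonyl member's, is itself a reaction energy: that of a formal exchange, the cyclopropyl member's reaction run forwards and the methoxycarbonyl member's run backwards.

Putting ωB97M-V/def2-TZVP in place of B3LYP-D3(BJ)/def2-SVP shifts the methoxycarbonyl member's reaction energy by -2.9 kcal/mol and the cyclopropyl member's by -3.7 kcal/mol; with its sign, the difference is -1.2 kcal/mol before and -2.0 kcal/mol after the change, 0.8 kcal/mol apart.

From 277 reactions of this class 319 pairs were formed and counted: a pair's difference changes by a median of 0.6 kcal/mol, against 3.7 kcal/mol for a reaction energy alone, both as sizes; in eight pairs out of ten the change is 1.2 kcal/mol or less; of 233 pairs with a lower member at B3LYP-D3(BJ)/def2-SVP, that member is still the lower at ωB97M-V/def2-TZVP in 198, the other one in 1, and the call is too close in 34; this pair was itself counted for the class.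

Looking ahead to the next pair of this class, the difference at B3LYP-D3(BJ)/def2-SVP serves as the estimate at ωB97M-V/def2-TZVP, to within 1.2 kcal/mol eight times out of ten; in 198 of the 233 ranked pairs the lower member stays the same; single reaction energies are shifted at least twice as much, 3.7 kcal/mol against 0.6 kcal/mol in the median; agreement between the two settings is counted; the accuracy of either level is a separate matter.

The rule, applied to this pair, misses by 0.8 kcal/mol, within the 1.2 kcal/mol allowed; and the cyclopropyl member keeps the lower reaction energy from B3LYP-D3(BJ)/def2-SVP to ωB97M-V/def2-TZVP.

How often such an estimate holds was counted on some computed cases of the class; for further cases it may hold less often.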